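What the forecaster had on the board was the two structures, the bonds that change, the level, the medium and the question. It had no number from the calculation, so let us stand where it stood and read the drawing with it. We write the reaction as it was handed over: `[H]/[N:3]=[C:7](\C)O.C/[N:9]=[CH:1]/N>>C[N:9]1[CH:1](N)[NH:3][C:7]1(C)O`. Partner A is `C/[N:9]=[CH:1]/N`, which bears C1 and N9, and partner B is `[H]/[N:3]=[C:7](\C)O`, which bears N3 and C7.

In partner A, C1 carries an amino group and is doubly bonded to N9, and N9 carries a methyl group. In partner B, N3 bears a hydrogen and is doubly bonded to C7, and C7 carries a methyl group and a hydroxyl group. In the product, C1-N3 and N9-C7 are new bonds, while C1-N9 drops to a single bond and C7-N3 drops to a single bond. The drawn product therefore holds a ring of four atoms: N9, C1, N3 and C7.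

Now the forecaster's line of thought, which we follow on the board. The forecaster reasoned that a four-centre addition of two double bonds would be electronically disfavoured if both new bonds formed at once. It reasoned that the amino group on C1 would push electron density onto N9 and make N9 strongly nucleophilic. The forecaster judged C7 to be the natural electrophilic site, and it judged N3 a weaker nucleophile than N9. The forecaster expected N9 attacking C7 to be the leading interaction, with N3 reaching toward C1 later. So N9-C7 should be fairly short at the transition state, and C1-N3 should be long. The forecaster argued that neutral partners with nothing around them to stabilise charge separation would have to pay for this disfavoured addition, and it settled on one figure for the barrier. The forecaster concluded that the transition state should sit around the middle of the path, with one bond largely formed and the other still loose.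

Now we turn to the calculation. The path has a single stage. For a yardstick we take the finished ring, with C1-N3 measuring 1.50 Å at the product end of the path and N9-C7 measuring 1.48 Å. At the saddle point the optimised structure has C1-N3 measuring 2.12 Å at the transition state. The forecast of 2.20 Å for C1-N3 is 0.08 Å longer than the calculated value and counts as a hit. We turn to the other new contact and find N9-C7 measuring 1.89 Å. The forecast of 1.80 Å for N9-C7 is 0.09 Å shorter than the calculated value and counts as a hit.

How high is the climb to that structure? Energies are given in electronic energy at M06-2X/def2-TZVP//B3LYP-D3(BJ)/def2-SVP in the gas phase, unless something else is named, and a barrier is counted from the separated molecules. The calculation offers a barrier of 49.0 kcal/mol in electronic energy above the separated molecules at B3LYP-D3(BJ)/def2-SVP in the gas phase. Our headline figure is a barrier of 53.6 kcal/mol in electronic energy above the separated molecules at M06-2X/def2-TZVP//B3LYP-D3(BJ)/def2-SVP in the gas phase. The blind forecast of 38.0 kcal/mol for the barrier in electronic energy above the separated molecules at M06-2X/def2-TZVP//B3LYP-D3(BJ)/def2-SVP in the gas phase lies 15.6 kcal/mol under the calculated value.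

We ask next what each partner pays to reach the saddle point. The electronic distortion energy of partner A at B3LYP-D3(BJ)/def2-SVP in the gas phase, 14.1 kcal/mol, is smaller than that of partner B, 22.2 kcal/mol. Beside those two stands an electronic interaction energy of 12.8 kcal/mol between the two distorted partners at the transition state at B3LYP-D3(BJ)/def2-SVP in the gas phase. Let us stay with the frontier orbitals for a moment. The gap from the HOMO of partner B to the LUMO of partner A at B3LYP-D3(BJ)/def2-SVP, 8.4 eV, is larger than the gap from the HOMO of partner A to the LUMO of partner B at B3LYP-D3(BJ)/def2-SVP, 6.9 eV.

That leaves the electrons and the bonds, and here we fix our terms: by bond order is meant the Wiberg bond order in the IAO basis, by charge the IAO charge, at B3LYP-D3(BJ)/def2-SVP. Between the two molecules, partner A has given up 0.15 e of charge at the transition state, and partner B has taken up 0.15 e of charge at the transition state. On the new bonds we read a C1-N3 bond order of 0.28 at the transition state and an N9-C7 bond order of 0.43. The two drawn double bonds show a C1-N9 bond order of 1.23 and a C7-N3 bond order of 1.24. How far have the new bonds come? C1-N3 has made 30% of its change in bond order, and N9-C7 has made 46% of its change in bond order. On average the two forming bonds stand at 38% of their change in bond order, with a synchronicity of 0.80 at the transition state. The blind forecast that the transition state would be central does not hold: this is an early transition state.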